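The forecaster thought of charge on seeing this reaction: `c1(C2CC[N:8](CCCN/C(=N/[H])N)CC2)ccccc1.[CH3:4][Br:9]>>[H]/N=C(\N)NCCC[N@+:8]1([CH3:4])CC[C@@H](c2ccccc2)CC1.[Br-:9]`.

The step is a displacement of halide from an alkyl halide by a tertiary amine.

The forecaster reasoned that two neutral partners would give separated charges here, with nothing around them to stabilise those charges. It expected a strongly polar transition state. The forecaster judged N8 a fairly basic nitrogen and bromide a good leaving group.

How high should the barrier be? The forecaster reasoned that the guanidine group would change the picture for a simple tertiary amine with bromomethane. Its flexible three-carbon tether should let the nitrogen-hydrogen bonds reach the departing bromide, and those contacts should stabilise the growing negative charge. The large polarisable substrate should also attract the bromomethane, and that attraction should lower the barrier further.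

What should the transition state look like? The forecaster expected a clear stretch of C4-Br9 beyond its normal length. It reasoned that costly charge separation would push the structure towards the product side, while the contacts with bromide should favour N8-C4 formation at a given stretch. The forecaster expected N8-C4 to remain clearly longer than in the product.

Now the calculation. The origin of both energies and geometries is the neural network potential OrbMol v2. As a convention, counting starts at the separate molecules, in gas-phase electronic energy, where nothing else is named.

What is the barrier, then? The computation gives a barrier of 18.6 kcal/mol. The blind forecast of 12.0 kcal/mol for the barrier ended up 6.6 kcal/mol too low. The path was traced from one initial conformer.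

Where does the charge go between the partners? GFN2-xTB provided both the charges and the Wiberg bond orders. In the computed structure, the substrate has given up charge at the saddle point, and the bromomethane has taken up charge at the transition state.

What of the bond that breaks? The optimised bromomethane carries a C4-Br9 distance of 1.94 Å at the path's reactant end. Next come a bond order of 0.60 for C4-Br9 in the transition structure and C4-Br9 at 2.42 Å in the transition state. The forecast of 2.45 Å for C4-Br9 turned out 0.03 Å too long.

The remaining question concerns the bond that forms. The optimised structures have N8-C4 of length 1.49 Å at the path's product end. Beside it stand a bond order of 0.35 for N8-C4 at the saddle point and N8-C4 at 1.99 Å at the transition state. The forecast of 2.08 Å for N8-C4 lay 0.09 Å too long. The potential aims to copy ωB97M-V in def2-TZVPD.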